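Student: When someone quotes the barrier of this rearrangement, which number do they mean?

Look at the structures before any number. The reactant `c1cc(/[CH:6]=[CH:4]/[CH2:3][O:9][CH:8]=[CH2:1])co1` is an allyl vinyl ether. O9 links the methylene carbon C3 to the vinyl carbon C8, and C8 carries the terminal methylene C1. At the other end of the allyl part, C6 bears a furan ring and is doubly bonded to C4. In the product `c1cc([C@H:6]([CH2:1][CH:8]=[O:9])[CH:4]=[CH2:3])co1`, C1-C6 forms and O9-C3 breaks. C8-O9 rises to a double bond, giving the aldehyde, and C3-C4 rises to a double bond, giving the terminal vinyl group. C1-C8 drops to a single bond, and C4-C6 drops to a single bond. The reacting atoms form a ring of six at the transition state, in the boat shape.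

The forecaster reasoned that the furan ring on C6 would steady the character developing there and trim the barrier of an unsubstituted ether. It expected the boat shape to add back more than that. For the reaction energy, the forecaster argued that the new carbonyl group should pull the reaction down in energy. It also thought that losing the conjugation between furan ring and double bond would take away part of that gain.

Now a convention is needed: the level is ωB97M-V/def2-TZVP//B3LYP-D3(BJ)/def2-SVP in the gas phase and the energies are given in electronic energy, unless something else is named; a barrier is counted from the reactant at its lowest located minimum. For this saddle point the calculation finds a barrier of 38.1 kcal/mol in electronic energy above the reactant at its lowest located minimum at ωB97M-V/def2-TZVP//B3LYP-D3(BJ)/def2-SVP in the gas phase. The blind forecast of 31.0 kcal/mol for the barrier in electronic energy above the reactant at its lowest located minimum at ωB97M-V/def2-TZVP//B3LYP-D3(BJ)/def2-SVP in the gas phase lies 7.1 kcal/mol under the calculated value. On the energy balance of the two sides, the blind forecast of -15.0 kcal/mol for the reaction energy in electronic energy between the separate, relaxed molecules of the two sides at ωB97M-V/def2-TZVP//B3LYP-D3(BJ)/def2-SVP in the gas phase lies 2.0 kcal/mol under the calculated value and counts as a hit.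

A second starting point is the end of the path itself, and counting from it leaves a barrier of 37.4 kcal/mol in electronic energy above the minimum at the reactant end of the path at ωB97M-V/def2-TZVP//B3LYP-D3(BJ)/def2-SVP in the gas phase.

Then the level can be varied on fixed geometries: with the saddle point and the minima on both sides kept as optimised at B3LYP-D3(BJ)/def2-SVP, the barrier in electronic energy above the reactant at its lowest located minimum in the gas phase comes to 31.5 kcal/mol at B3LYP-D3(BJ)/def2-SVP, 38.8 kcal/mol at M06-2X/6-311+G(d,p), 36.3 kcal/mol at ωB97X-D/6-311+G(d,p) and 38.1 kcal/mol at ωB97M-V/def2-TZVP. Against the geometry's own level, going from B3LYP-D3(BJ)/def2-SVP to M06-2X/6-311+G(d,p)//B3LYP-D3(BJ)/def2-SVP, in electronic energy in the gas phase, raises the barrier, counted from the reactant at its lowest located minimum, by 7.2 kcal/mol. Likewise, going from B3LYP-D3(BJ)/def2-SVP to ωB97X-D/6-311+G(d,p)//B3LYP-D3(BJ)/def2-SVP, in electronic energy in the gas phase, raises the barrier, counted from the reactant at its lowest located minimum, by 4.8 kcal/mol.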